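The drawing `CCC(=O)[N-:2][N+:4](C)=[CH2:3].C[C:8]#[C:6]C(F)(F)F>>CCC(=O)[N:2]1[N:4](C)[CH2:3][C:8](C)=[C:6]1C(F)(F)F` places an acyl group on N2 and a methyl group on N4, leaves C3 as a methylene end, and puts a methyl group on C8 and the trifluoromethyl group on C6. As drawn, from left to right, this step is a 1,3-dipolar cycloaddition of an azomethine imine to an alkyne. Partner A is `[CH2:3]=[N+:4](C)[N-:2]C(=O)CC`, which bears N2, C3 and N4, and partner B is `C[C:8]#[C:6]C(F)(F)F`, which bears C6 and C8.

Two bonds form, C3-C8 and N2-C6, while C3-N4 drops to a single bond and C8-C6 is drawn double in the product. The product carries a five-membered ring.

The forecaster reasoned that the trifluoromethyl group would polarise the triple bond and make C8 the electrophilic site. It mistook C3 for the nucleophilic end of the dipole, which in an azomethine imine is the terminal nitrogen; it wrongly thought the acyl group on N2 would make that nitrogen the less nucleophilic end. The forecaster concluded that the C3-C8 contact would be clearly shorter and further along at the transition state, with N2-C6 lagging behind. For the barrier the forecaster reasoned that the acyl group would deactivate the dipole and that the trifluoromethyl group would activate the alkyne. It expected the methyl group on C8 to add a further cost at that contact. It guessed a length for each contact as well, and it guessed a height for the barrier.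

The optimised geometry has 2.23 Å for C3-C8 and 2.35 Å for N2-C6 at the transition state. The forecast of 2.20 Å for C3-C8 proved 0.03 Å too short, which counts as a hit. On the nitrogen side, the forecast of 2.50 Å for N2-C6 proved 0.15 Å too long, which counts as a hit. The finished ring has C3-C8 at 1.52 Å at the product end of the path and N2-C6 at 1.42 Å.

How far has each bond come in electronic terms? Charges are IAO charges and bond orders are Wiberg bond orders in the IAO basis, at B3LYP-D3(BJ)/def2-SVP. The forming contacts appear as C3-C8 with a bond order of 0.29 at the transition state and N2-C6 with a bond order of 0.23. Of the drawn multiple bonds, the structure keeps C3-N4 with a bond order of 1.45 and C8-C6 with a bond order of 2.46. C3-C8 stands at 29% of its change in bond order, and N2-C6 stands at 22% of its change in bond order. The pair stands at a synchronicity of 0.86 at the transition state. The blind forecast that C3-C8 would be further along than N2-C6 at the transition state has the numbers leaning in its favour: they put C3-C8 ahead, though not by enough on every measure for a firm call. The path runs in one stage, and the transition state is early.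

Which way does charge move between the partners at this point? Partner A has given up 0.09 e of charge at the transition state, and partner B has taken up 0.09 e of charge at the transition state.

The energies remain to be considered, and unless something else is named, barriers are counted from the separated molecules and given in electronic energy, in the gas phase, at ωB97M-V/def2-TZVP//B3LYP-D3(BJ)/def2-SVP. What does it cost to bend each partner into shape, and what comes back from their contact? The 11.6 kcal/mol of electronic energy to distort partner A, the 11.8 kcal/mol of electronic energy to distort partner B and the electronic interaction energy of -16.4 kcal/mol between them add up to the barrier of 7.0 kcal/mol in electronic energy above the separated molecules at B3LYP-D3(BJ)/def2-SVP in the gas phase. For the step itself, the calculation gives a 12.9 kcal/mol barrier at ωB97M-V/def2-TZVP//B3LYP-D3(BJ)/def2-SVP in the gas phase, in electronic energy, above the separated molecules. The blind forecast of 15.0 kcal/mol for the barrier in electronic energy above the separated molecules at ωB97M-V/def2-TZVP//B3LYP-D3(BJ)/def2-SVP in the gas phase proved 2.1 kcal/mol too high. The step ends with a reaction energy of -61.8 kcal/mol at ωB97M-V/def2-TZVP//B3LYP-D3(BJ)/def2-SVP in the gas phase, in electronic energy, between the separate, relaxed molecules of the two sides.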